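`CC(C)(C)[N:8]=[N+:2]=[N-:5].C[C:1]#[C:6]Br>>CC(C)(C)[n:8]1[n:2][n:5][c:1](C)[c:6]1Br`

`C[Si](C)(C)C[N:8]=[N+:2]=[N-:5].C[C:1]#[C:6]Br>>C[Si](C)(C)C[n:8]1[n:2][n:5][c:1](C)[c:6]1Br`

The two reactions shown share their class: either one, taken from left to right as drawn, is a 1,3-dipolar cycloaddition of an azide to an alkyne.

The two reactions differ at one place, the group on N8: a tert-butyl group in the tert-butyl member, a (trimethylsilyl)methyl group in the (trimethylsilyl)methyl member. On the left-hand side of each stand two molecules: the azide, a chain of N8, N2 and N5 with a positive formal charge on N2 and a negative one on N5, and the alkyne, whose triple bond joins C1, bearing a methyl group, to C6, bearing bromine. The right-hand side of each is one molecule, a five-membered ring of N8, N2, N5, C1 and C6 with no formal charge. In both members the right-hand side has two bonds that the left-hand side lacks: N8-C6 forms and N5-C1 forms, and these close the ring. Gone are the triple bond between C1 and C6 and the two double bonds of the nitrogen chain; C6-C1, N8-N2 and N2-N5 stand as ring bonds on the right-hand side. The changed group sits directly on N8 on both sides: on the left-hand side on an end of the azide chain, on the right-hand side on a ring atom that carries the new bond N8-C6. In the tert-butyl member a quaternary carbon joins the group to N8, in the (trimethylsilyl)methyl member a methylene carbon that bears the silicon.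

Lower means further towards the negative; at 1.0 kcal/mol or less apart, two reaction energies are too close to call; only the medium changes; the reaction energies stay electronic and at B3LYP-D3(BJ)/def2-SVP; both reaction energies are defined alike: the difference between the separate, relaxed molecules of the two sides, with the left-hand side subtracted; the structures of reactants and products were optimised once, in the gas phase, and both media use them. The tert-butyl member's reaction energy in the gas phase amounts to -73.3 kcal/mol, the (trimethylsilyl)methyl member's to -79.0 kcal/mol; the (trimethylsilyl)methyl member's reaction energy is the lower of the two, by 5.7 kcal/mol. The tert-butyl member has a reaction energy of -73.9 kcal/mol in a conductor-like polarizable continuum model of acetonitrile, the (trimethylsilyl)methyl member one of -79.7 kcal/mol: a difference of 5.8 kcal/mol, and the (trimethylsilyl)methyl member lies lower. On paper, the (trimethylsilyl)methyl member's reaction forwards and the tert-butyl member's backwards add up to an exchange, whose energy is the (trimethylsilyl)methyl member's reaction energy less the tert-butyl member's. The shifts from the gas phase to the conductor-like model of acetonitrile are -0.6 kcal/mol (the tert-butyl member) and -0.7 kcal/mol (the (trimethylsilyl)methyl member); that takes the difference from -5.7 kcal/mol to -5.8 kcal/mol: a change of 0.1 kcal/mol. For 420 pairs from 327 reactions of the class, the median shift of a reaction energy is 1.2 kcal/mol in size, the median change of a difference 0.4 kcal/mol; eight in ten differences change by 1.0 kcal/mol or less; a lower member can be named in the gas phase in 264 pairs: in the conductor-like model of acetonitrile the same member is lower in 215, the other in 1, and the call is too close in 48; that count includes this pair. For one more pair from the class, the difference in the conductor-like model of acetonitrile can be put equal to the one in the gas phase, a rule that is off by 1.0 kcal/mol or less eight times out of ten; of the 264 ranked pairs the ranking survives in 215; single reaction energies are shifted at least twice as much, 1.2 kcal/mol against 0.4 kcal/mol in the median; whether the continuum model is right in itself, these counts do not say. The rule, applied to this pair, misses by 0.1 kcal/mol, within the 1.0 kcal/mol allowed; in the gas phase as in the conductor-like model of acetonitrile, the lower reaction energy belongs to the (trimethylsilyl)methyl member.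

How often such an estimate holds was counted on some computed cases of the class; for further cases it may hold less often.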